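`Cl[C:6]1=[CH:10][C:8](=[O:4])[C:5](=[O:7])[O:1]1>>Cl[C:6]([CH:10]=[C:8]=[O:4])=[O:1].[C-:5]#[O+:7]`

`CC(=O)N(C)[C:6]1=[CH:10][C:8](=[O:4])[C:5](=[O:7])[O:1]1>>CC(=O)N(C)[C:6]([CH:10]=[C:8]=[O:4])=[O:1].[C-:5]#[O+:7]`

Taken from left to right as drawn, the one reaction is a loss of carbon monoxide from a furan-2,3-dione to an alpha-oxoketene and so is the other.

The chloro member and the acetyl(methyl)amino member share one reacting core: on the left-hand side of each stands a single five-membered ring, running O1, C5, C8, C10, C6 and back to O1, with a carbonyl oxygen O7 on C5, a carbonyl oxygen O4 on C8 and a double bond between C10 and C6. On the right-hand side of each stand two molecules: an open chain, in which C6 carries O1 as a carbonyl oxygen and C10 links C6 to the ketene unit of C8 and O4, and carbon monoxide, made up of C5 and O7. In both members O1-C5 and C5-C8 are gone. O1-C6 rises to a double bond, C8-C10 rises to a double bond and C5-O7 rises to a triple bond, while C10-C6 drops to a single bond. The one group that is changed stands on C6: a chlorine atom in the chloro member, and in the acetyl(methyl)amino member a nitrogen that also carries a methyl group and an acetyl group. On both sides the group sits on C6, itself an atom whose bonds to O1 and C10 change; C6 has no part in the two bonds that are gone.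

Only the medium changes; the reaction energies stay electronic and at B3LYP-D3(BJ)/def2-SVP; both reaction energies are defined alike: the difference between the separate, relaxed molecules of the two sides, with the left-hand side subtracted; the four numbers rest on the structures optimised in the gas phase; a difference of 1.0 kcal/mol or less is too close to call; above that, the lower reaction energy is the more negative or less positive one.

For the reaction energy in the gas phase the calculation returns 7.3 kcal/mol for the chloro member and 15.4 kcal/mol for the acetyl(methyl)amino member: a difference of 8.1 kcal/mol, and the chloro member lies lower.

In a conductor-like polarizable continuum model of acetonitrile the reaction energy of the chloro member is 8.2 kcal/mol and that of the acetyl(methyl)amino member 18.2 kcal/mol: a difference of 10.0 kcal/mol, and the chloro member lies lower.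

The difference, the acetyl(methyl)amino member's reaction energy less the chloro member's, is what a formal exchange would cost or give: the acetyl(methyl)amino member's reaction forwards together with the chloro member's backwards.

Between the gas phase and the conductor-like model of acetonitrile the shifts in reaction energy are +0.9 kcal/mol for the chloro member, +2.8 kcal/mol for the acetyl(methyl)amino member; the difference was +8.1 kcal/mol and becomes +10.0 kcal/mol: a change of 1.9 kcal/mol.

For 341 pairs from 235 reactions of the class, one reaction energy shifts by 1.7 kcal/mol and a pair's difference by 0.4 kcal/mol (median sizes); in eight pairs out of ten the difference changes by 1.0 kcal/mol at most; a lower member is named in the gas phase in 196 pairs; in the conductor-like model of acetonitrile that member stays lower in 185, gives way in 1, and the call is too close in 10; this pair is part of that count.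

Given a further pair from this class, no correction is applied: the difference in the gas phase is taken over in the conductor-like model of acetonitrile, and eight times out of ten that misses by 1.0 kcal/mol or less; the ranking is kept in 185 of 196 ranked pairs; the 0.4 kcal/mol of a difference compares with 1.7 kcal/mol for a reaction energy on its own: at least double; the accuracy of the continuum model is not what these counts test.

This pair: a change of 1.9 kcal/mol in the difference, outside the 1.0 kcal/mol that covers eight pairs in ten; in the gas phase as in the conductor-like model of acetonitrile, the lower reaction energy belongs to the chloro member.

How often such an estimate holds was counted on some computed cases of the class; for further cases it may hold less often.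

The gas-phase reaction energies are better taken from ωB97M-V/def2-TZVP, which on the same geometries gives +1.8 kcal/mol for the chloro member and +8.3 kcal/mol for the acetyl(methyl)amino member.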